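Student: What happens to the atoms in this reaction, and how high is its barrier?

Tutor: Start with the reaction as drawn, and with the groups that hang on its chain: `C[C:2]#[N+:8][N-:3][C:7](OC(F)(F)F)=[CH2:9]>>C[C:2]1=[N:8][N:3]=[C:7](OC(F)(F)F)[CH2:9]1`. As drawn, from left to right, this step is a 1,5-electrocyclisation of an N-vinyl nitrile imine.

The reactant is an open chain that runs C2, N8, N3, C7, C9. At one end, C2 carries a methyl group and is joined to N8 by a triple bond. N8 bears the positive formal charge and its neighbour N3 bears the negative one, and a single bond links these two nitrogens. Neither nitrogen carries a substituent outside the chain. N3 is singly bonded to C7, which carries a trifluoromethoxy group, attached through its oxygen, and a double bond to C9. C9 is the methylene end of the chain, with two hydrogens and nothing else beyond C7.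

Now follow the bonds. One new bond forms, C2-C9, between the two ends of the chain, and this closes the ring. C2-N8 drops from a triple to a double bond. N3-C7 rises to a double bond. C7-C9 drops to a single bond. N3-N8 is drawn single on both sides. The product, `C[C:2]1=[N:8][N:3]=[C:7](OC(F)(F)F)[CH2:9]1`, is a neutral ring of five atoms: C2 keeps its methyl group, C7 keeps its trifluoromethoxy group, and C9 is now a ring methylene between them.

Gas phase, electronic energies, barriers from the reactant at its lowest located minimum; the geometries come from B3LYP-D3(BJ)/def2-SVP. This step's barrier reads 19.2 kcal/mol at B3LYP/def2-SVP and 18.3 kcal/mol at B3LYP-D3(BJ)/def2-SVP, a move by -0.9 kcal/mol. Of its class 100 steps are computed alike: for them that move has a median of -1.5 kcal/mol, and eight of ten lie between -2.0 kcal/mol and -0.7 kcal/mol: this step lies inside that span. Add the class's median to a barrier at B3LYP/def2-SVP: in eight of ten or more of these steps the sum lay within 0.8 kcal/mol of the barrier at B3LYP-D3(BJ)/def2-SVP; on a next step of the class allow for as much. For this step the sum is 17.7 kcal/mol and the barrier at B3LYP-D3(BJ)/def2-SVP 18.3 kcal/mol: 0.6 kcal/mol apart, within the allowance; without the median added the miss is 0.9 kcal/mol; this step is one of the 100 steps counted.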